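The forecaster could see the structures and the bonds that change, along with the level and the medium. It could see no number of the calculation. The reaction as drawn is `N=[C:1]=[CH2:6].OC[CH2:7][NH2:2]>>[H]/N=[CH:1]/[CH3:6].[H]/[N:2]=[CH:7]/CO`. Partner A is `[NH2:2][CH2:7]CO`, which bears N2, H7, H2 and C7, and partner B is `[CH2:6]=[C:1]=N`, which bears C1 and C6.

What must move? Partner A gives up H7 from C7 and H2 from N2. H7 goes to C1 and H2 goes to C6. C1-H7 and C6-H2 form, while C7-H7 and N2-H2 break. C7-N2 rises to a double bond and C6-C1 drops to a single bond.

What would somebody make of this from the structures alone? The forecaster reasoned that both hydrogens would travel at once through one cyclic array of six atoms. It thought C1 would be the electrophilic site, taking H7 from C7 with its bonding pair. It thought C7 would be a good donor since the lone pair of N2 should ease the developing imine. It thought C6 would be the nucleophilic site, taking H2 as the protic hydrogen. The forecaster argued that moving both hydrogens in concert should cost energy, and that the polar match of the sites should lower that cost. It expected the step to release energy on the way to two imines. The forecaster concluded that the transition state would be central. It guessed one value for the barrier and one length each for the breaking C7-H7 and the forming C6-H2.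

What does the calculation find at the top of the path? The optimised saddle point has a single imaginary frequency of 1582i cm-1. Along the path the bonds change in one stage.

How far has H7 moved from C7? The path opens with a C7-H7 distance of 1.11 Å at the reactant end of the path. The saddle-point structure shows a C7-H7 distance of 1.35 Å at the transition state, and the forecast of 1.35 Å for C7-H7 came out exactly right, which counts as a hit.

And H2, on its way to C6? The finished bond has a C6-H2 distance of 1.11 Å at the product end of the path. In the optimised structure the same pair of atoms stands at a C6-H2 distance of 1.46 Å at the transition state. The forecast of 1.45 Å for C6-H2 came out 0.01 Å too short, which counts as a hit.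

What of the other two bonds? H2 starts on N2 with an N2-H2 distance of 1.02 Å at the reactant end of the path, and the saddle point has an N2-H2 distance of 1.24 Å at the transition state. H7 ends on C1 with a C1-H7 distance of 1.11 Å at the product end of the path, and the saddle point has a C1-H7 distance of 1.37 Å at the transition state.

How far have the bonds come? The charges are IAO charges and the bond orders are of Wiberg's kind, in the IAO basis, at B3LYP-D3(BJ)/def2-SVP. On the side of partner A, the bond order of C7-H7 at the transition state, 0.47, and that of N2-H2, 0.52, are about the same. Around partner B, the bond order of C1-H7 at the transition state, 0.45, and that of C6-H2, 0.41, are about the same. The two bonds between heavy atoms carry a C7-N2 bond order of 1.33 at the transition state and a C6-C1 bond order of 1.30. In terms of progress, C7-H7 has made 49% of its change in bond order, and C1-H7 has made 49% of its change in bond order. For the other pair, C6-H2 and N2-H2 are about equally far along at the transition state, and N2-H2 has made 44% of its change in bond order at the transition state. On average the four forming and breaking bonds stand at 46% of their change in bond order. The blind forecast that the transition state would be central holds: this is a central transition state.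

What does the step release? Barriers are counted from the separated molecules; unless something else is named they are given in electronic energy, in the gas phase, at ωB97M-V/def2-TZVP//B3LYP-D3(BJ)/def2-SVP. Between the two sides the calculation has a reaction energy of -10.9 kcal/mol in electronic energy between the separate, relaxed molecules of the two sides at ωB97M-V/def2-TZVP//B3LYP-D3(BJ)/def2-SVP in the gas phase.

And how high is the climb? Reaching the saddle-point shape costs an electronic distortion energy of partner A of 48.2 kcal/mol at B3LYP-D3(BJ)/def2-SVP in the gas phase. For the other molecule the cost is an electronic distortion energy of partner B of 24.0 kcal/mol at B3LYP-D3(BJ)/def2-SVP in the gas phase. Against these costs stands an electronic interaction energy of -32.1 kcal/mol between the two distorted partners at the transition state at B3LYP-D3(BJ)/def2-SVP in the gas phase. The 48.2 kcal/mol of electronic energy to distort partner A, the 24.0 kcal/mol of electronic energy to distort partner B and the electronic interaction energy of -32.1 kcal/mol between them add up to the barrier of 40.1 kcal/mol in electronic energy above the separated molecules at B3LYP-D3(BJ)/def2-SVP in the gas phase. For the climb itself the calculation arrives at a barrier in electronic energy above the separated molecules at ωB97M-V/def2-TZVP//B3LYP-D3(BJ)/def2-SVP in the gas phase that comes to 50.8 kcal/mol. The blind forecast of 29.0 kcal/mol for the barrier in electronic energy above the separated molecules at ωB97M-V/def2-TZVP//B3LYP-D3(BJ)/def2-SVP in the gas phase came out 21.8 kcal/mol too low.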